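`CN(C)C(=O)[C:1]([CH2:2][CH2:9][CH:8]=[CH2:4])=[CH2:7]`

Six carbon atoms carry every change in this step: C1, C2, C9, C8, C4 and C7. In the starting molecule `CN(C)C(=O)[C:1]([CH2:2][CH2:9][CH:8]=[CH2:4])=[CH2:7]` they stand in an open chain. C7 is the methylene end of a double bond to C1, and C1 also bears the dimethylamide group. C2 and C9 are the two saturated carbons of the tether. C8 and C4 make up the terminal vinyl group.

What has to happen between these atoms? C4-C7 forms between the two methylene ends, and C9-C2 breaks in the middle of the tether. C1-C7 drops to a single bond and C2-C1 rises to a double bond. In the same way C4-C8 drops to a single bond and C8-C9 rises to a double bond. The whole change is `CN(C)C(=O)[C:1]([CH2:2][CH2:9][CH:8]=[CH2:4])=[CH2:7]>>CN(C)C(=O)[C:1](=[CH2:2])[CH2:7][CH2:4][CH:8]=[CH2:9]`.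

What comes out of it? Written without labels, the product is `C=CCCC(=C)C(=O)N(C)C`, the same molecule as the one that went in, with the carbon atoms exchanged in their places.

Which shape do the reacting atoms take at the saddle point? There they form a ring of six atoms, and the optimised structure has it as a boat.

How high is this saddle point? Before any energy is named the convention has to stand: the level is B3LYP-D3(BJ)/def2-SVP in the gas phase and the energies are given in electronic energy, unless something else is named; a barrier is counted from the reactant at its lowest located minimum. On its own geometries the calculation finds a 37.1 kcal/mol barrier in electronic energy above the reactant at its lowest located minimum at B3LYP-D3(BJ)/def2-SVP in the gas phase. For the energy between the two sides it returns a reaction energy in electronic energy between the separate, relaxed molecules of the two sides at B3LYP-D3(BJ)/def2-SVP in the gas phase that comes to 0.0 kcal/mol.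

What do the other levels give as single points on these same optimised structures? The next one by name yields a 39.3 kcal/mol barrier in electronic energy above the reactant at its lowest located minimum at PBE0-D3(BJ)/def2-SVP//B3LYP-D3(BJ)/def2-SVP in the gas phase. Set against the geometry's own level, in electronic energy in the gas phase, the change from B3LYP-D3(BJ)/def2-SVP to PBE0-D3(BJ)/def2-SVP//B3LYP-D3(BJ)/def2-SVP raises the barrier, counted from the reactant at its lowest located minimum, by 2.2 kcal/mol.

And the level after that? Here the result is a 41.2 kcal/mol barrier in electronic energy above the reactant at its lowest located minimum at M06-2X/6-31G(d)//B3LYP-D3(BJ)/def2-SVP in the gas phase. As for the difference, in electronic energy in the gas phase, the change from B3LYP-D3(BJ)/def2-SVP to M06-2X/6-31G(d)//B3LYP-D3(BJ)/def2-SVP raises the barrier, counted from the reactant at its lowest located minimum, by 4.1 kcal/mol.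

What remains is the level with the triple-zeta basis set. It comes to a 43.6 kcal/mol barrier in electronic energy above the reactant at its lowest located minimum at ωB97M-V/def2-TZVP//B3LYP-D3(BJ)/def2-SVP in the gas phase. Against the starting value, in electronic energy in the gas phase, the change from B3LYP-D3(BJ)/def2-SVP to ωB97M-V/def2-TZVP//B3LYP-D3(BJ)/def2-SVP raises the barrier, counted from the reactant at its lowest located minimum, by 6.5 kcal/mol.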